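Which groups sit at the reacting atoms of `C[C:9](=[O:5])[CH:6]=[C:7]=[O:4].COC[C:10]#[CH:3]>>COC[c:10]1[c:7](=[O:4])[cH:6][c:9](C)[o:5][cH:3]1`? C7 is the ketene carbon, doubly bonded to O4 and to C6. C6 is bonded to C9, which carries a methyl group and the carbonyl oxygen O5. In the other partner, C10 carries a methoxymethyl group, and C3 at the far end of the triple bond carries a hydrogen.

What has to change? O5-C3 and C7-C10 are the new bonds. The product `COC[c:10]1[cH:3][o:5][c:9](C)[cH:6][c:7]1=[O:4]` holds a six-membered ring with one oxygen, O5. The step drawn here, read from left to right, is a [4+2] cycloaddition of an alpha-oxoketene with an alkyne to a 4H-pyran-4-one.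

How high should the barrier be? The forecaster reasoned that the ketene would be a very reactive partner. It expected the alkyne to be a poorer partner than an alkene, since the linear geometry would have to bend. It thought the methoxymethyl group would donate only weakly. The forecaster judged that the barrier would lie above that for an enol ether partner and below that of an all-carbon cycloaddition.

How much energy should the step release? The forecaster reasoned that two new sigma bonds would replace one pi bond of the alkyne and one of the ketene. It expected a gain from the loss of the cumulene and a further gain from the conjugated ring.

What does the calculation say about the barrier? Unless something else is named, an energy here is an electronic energy at ωB97M-V/def2-TZVP on geometries from B3LYP-D3(BJ)/def2-SVP in the gas phase, and a barrier is counted from the separated molecules. The saddle point stands at a 22.8 kcal/mol barrier in electronic energy above the separated molecules at ωB97M-V/def2-TZVP//B3LYP-D3(BJ)/def2-SVP in the gas phase. The blind forecast of 22.0 kcal/mol for the barrier in electronic energy above the separated molecules at ωB97M-V/def2-TZVP//B3LYP-D3(BJ)/def2-SVP in the gas phase was 0.8 kcal/mol too low, which counts as a hit.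

What happens to that barrier as the kind of energy changes? The calculation next reaches a 23.8 kcal/mol barrier in electronic energy with zero-point energy above the separated molecules at ωB97M-V/def2-TZVP//B3LYP-D3(BJ)/def2-SVP in the gas phase. Then comes a 23.4 kcal/mol barrier in enthalpy above the separated molecules at ωB97M-V/def2-TZVP//B3LYP-D3(BJ)/def2-SVP in the gas phase. The next entry is a 35.4 kcal/mol barrier in free energy (harmonic, 1 atm) above the separated molecules at ωB97M-V/def2-TZVP//B3LYP-D3(BJ)/def2-SVP in the gas phase. A change of standard state brings a 33.5 kcal/mol barrier in free energy (harmonic, 1 M) above the separated molecules at ωB97M-V/def2-TZVP//B3LYP-D3(BJ)/def2-SVP in the gas phase.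

The treatment of low modes after Grimme gives each vibration an entropy between that of a harmonic oscillator and that of a free rotor, closer to the rotor the softer the vibration, and it leaves zero-point energy and enthalpy harmonic. That treatment yields a 36.7 kcal/mol barrier in free energy (low modes after Grimme, 1 atm) above the separated molecules at ωB97M-V/def2-TZVP//B3LYP-D3(BJ)/def2-SVP in the gas phase. Its counterpart is a 34.8 kcal/mol barrier in free energy (low modes after Grimme, 1 M) above the separated molecules at ωB97M-V/def2-TZVP//B3LYP-D3(BJ)/def2-SVP in the gas phase. Going from electronic energy to enthalpy at B3LYP-D3(BJ)/def2-SVP in the gas phase moves the barrier, counted from the separated molecules, by 0.6 kcal/mol, which counts as about the same. Going from electronic energy to free energy (harmonic, 1 M) at B3LYP-D3(BJ)/def2-SVP in the gas phase raises the barrier, counted from the separated molecules, by 10.7 kcal/mol.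

What do other levels give on the same geometries? The barrier in electronic energy above the separated molecules in the gas phase, always with the saddle point and the minima on both sides as optimised at B3LYP-D3(BJ)/def2-SVP, comes to 14.1 kcal/mol at B3LYP-D3(BJ)/def2-SVP, 23.8 kcal/mol at M06-2X/def2-TZVP, 22.8 kcal/mol at ωB97X-D/6-311+G(d,p) and 22.8 kcal/mol at ωB97M-V/def2-TZVP. Going from B3LYP-D3(BJ)/def2-SVP to M06-2X/def2-TZVP//B3LYP-D3(BJ)/def2-SVP, in electronic energy in the gas phase, raises the barrier, counted from the separated molecules, by 9.7 kcal/mol. Going from B3LYP-D3(BJ)/def2-SVP to ωB97X-D/6-311+G(d,p)//B3LYP-D3(BJ)/def2-SVP, in electronic energy in the gas phase, raises the barrier, counted from the separated molecules, by 8.7 kcal/mol.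

And a surrounding medium? Toluene comes first: going from the gas phase to a conductor-like polarizable continuum model of toluene at B3LYP-D3(BJ)/def2-SVP, in electronic energy, raises the barrier, counted from the separated molecules, by 1.8 kcal/mol, and going from the gas phase to the SMD (solvation model based on density) continuum model of toluene at B3LYP-D3(BJ)/def2-SVP, in electronic energy, raises the barrier, counted from the separated molecules, by 1.8 kcal/mol. Acetonitrile comes next: going from the gas phase to a conductor-like polarizable continuum model of acetonitrile at B3LYP-D3(BJ)/def2-SVP, in electronic energy, raises the barrier, counted from the separated molecules, by 3.4 kcal/mol, and going from the gas phase to the SMD (solvation model based on density) continuum model of acetonitrile at B3LYP-D3(BJ)/def2-SVP, in electronic energy, raises the barrier, counted from the separated molecules, by 3.1 kcal/mol.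

Where does the step lead? The optimisation reports a reaction energy in electronic energy between the minima at the two ends of the path at B3LYP-D3(BJ)/def2-SVP in the gas phase that comes to -60.8 kcal/mol. The path ends with a reaction energy in electronic energy between the minima at the two ends of the path at ωB97M-V/def2-TZVP//B3LYP-D3(BJ)/def2-SVP in the gas phase that comes to -55.4 kcal/mol. The two sides show a reaction energy in electronic energy between the separate, relaxed molecules of the two sides at ωB97M-V/def2-TZVP//B3LYP-D3(BJ)/def2-SVP in the gas phase that comes to -59.8 kcal/mol. The blind forecast of -58.0 kcal/mol for the reaction energy in electronic energy between the separate, relaxed molecules of the two sides at ωB97M-V/def2-TZVP//B3LYP-D3(BJ)/def2-SVP in the gas phase was 1.8 kcal/mol too high, which counts as a hit.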